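`[CH2:3]=[S+:5][O-:6].N#Cc1cccc([C:7]#[CH:8])c1`

A methylene end, C3, sits on S5 of `[CH2:3]=[S+:5][O-:6]`, and O6 is the other neighbour of S5. In `[CH:8]#[C:7]c1cccc(C#N)c1`, C8 carries one hydrogen, and C7 carries an aryl ring with a cyano group in the meta position. The step as drawn is `[CH2:3]=[S+:5][O-:6].N#Cc1cccc([C:7]#[CH:8])c1>>N#Cc1cccc([C:7]2=[CH:8][CH2:3][S:5][O:6]2)c1`. The step drawn here, read from left to right, is a 1,3-dipolar cycloaddition of a sulfine (a thiocarbonyl oxide) to an alkyne. The new bonds are C3-C8 and O6-C7, and the product holds a five-membered ring of C3, S5, O6, C7 and C8. In the same step, C3-S5 drops to a single bond and C8-C7 drops to a double bond.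

The forecaster reasoned that the dipole was small with a narrow frontier gap. The forecaster reasoned that the terminal alkyne was a reasonable partner. The meta cyano group should pull density from the triple bond, and that should ease the climb. The forecaster reasoned that trading two pi bonds for two sigma bonds would release energy. The weak sulfur-oxygen single bond of the product should hold that release back.

How high is the saddle point? Energies are given in electronic energy at ωB97M-V/def2-TZVP//B3LYP-D3(BJ)/def2-SVP in the gas phase, unless something else is named, and a barrier is counted from the separated molecules. The calculation finds a barrier of 20.5 kcal/mol in electronic energy above the separated molecules at ωB97M-V/def2-TZVP//B3LYP-D3(BJ)/def2-SVP in the gas phase. The blind forecast of 16.0 kcal/mol for the barrier in electronic energy above the separated molecules at ωB97M-V/def2-TZVP//B3LYP-D3(BJ)/def2-SVP in the gas phase was 4.5 kcal/mol too low.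

Zero-point energy is the vibrational energy that every molecule retains in its lowest vibrational state. The zero-point correction gives a barrier of 21.4 kcal/mol in electronic energy with zero-point energy above the separated molecules at ωB97M-V/def2-TZVP//B3LYP-D3(BJ)/def2-SVP in the gas phase. Enthalpy comes next, with a barrier of 21.1 kcal/mol in enthalpy above the separated molecules at ωB97M-V/def2-TZVP//B3LYP-D3(BJ)/def2-SVP in the gas phase. The step to free energy leads to a barrier of 32.5 kcal/mol in free energy (harmonic, 1 atm) above the separated molecules at ωB97M-V/def2-TZVP//B3LYP-D3(BJ)/def2-SVP in the gas phase. A separate treatment of the low modes yields a barrier of 33.8 kcal/mol in free energy (low modes after Grimme, 1 atm) above the separated molecules at ωB97M-V/def2-TZVP//B3LYP-D3(BJ)/def2-SVP in the gas phase. Moving the standard state gives a barrier of 30.6 kcal/mol in free energy (harmonic, 1 M) above the separated molecules at ωB97M-V/def2-TZVP//B3LYP-D3(BJ)/def2-SVP in the gas phase. With both changes in place, the figure is a barrier of 31.9 kcal/mol in free energy (low modes after Grimme, 1 M) above the separated molecules at ωB97M-V/def2-TZVP//B3LYP-D3(BJ)/def2-SVP in the gas phase.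

The functional and basis set can change while the structures stay fixed. On the geometries optimised at B3LYP-D3(BJ)/def2-SVP, the saddle point's and those of the minima on both sides, the barrier in electronic energy above the separated molecules in the gas phase comes to 9.7 kcal/mol at B3LYP-D3(BJ)/def2-SVP, 14.1 kcal/mol at PBE0-D3(BJ)/def2-TZVP, 15.6 kcal/mol at ωB97X-D/def2-SVP and 20.5 kcal/mol at ωB97M-V/def2-TZVP. In a direct comparison, going from B3LYP-D3(BJ)/def2-SVP to PBE0-D3(BJ)/def2-TZVP//B3LYP-D3(BJ)/def2-SVP, in electronic energy in the gas phase, raises the barrier, counted from the separated molecules, by 4.4 kcal/mol. In the second comparison, going from B3LYP-D3(BJ)/def2-SVP to ωB97X-D/def2-SVP//B3LYP-D3(BJ)/def2-SVP, in electronic energy in the gas phase, raises the barrier, counted from the separated molecules, by 5.9 kcal/mol.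

Continuum solvent comes last. In the first case, going from the gas phase to a conductor-like polarizable continuum model of acetonitrile at B3LYP-D3(BJ)/def2-SVP, in electronic energy, raises the barrier, counted from the separated molecules, by 1.1 kcal/mol. In the second case, going from the gas phase to the SMD (solvation model based on density) continuum model of acetonitrile at B3LYP-D3(BJ)/def2-SVP, in electronic energy, moves the barrier, counted from the separated molecules, by 0.1 kcal/mol, which counts as about the same. In the third case, going from the gas phase to a conductor-like polarizable continuum model of toluene at B3LYP-D3(BJ)/def2-SVP, in electronic energy, moves the barrier, counted from the separated molecules, by 0.7 kcal/mol, which counts as about the same. In the fourth case, going from the gas phase to the SMD (solvation model based on density) continuum model of toluene at B3LYP-D3(BJ)/def2-SVP, in electronic energy, moves the barrier, counted from the separated molecules, by 0.2 kcal/mol, which counts as about the same.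

The path ends with a reaction energy in electronic energy between the minima at the two ends of the path at ωB97M-V/def2-TZVP//B3LYP-D3(BJ)/def2-SVP in the gas phase that comes to -49.2 kcal/mol. The path also has a reaction energy in electronic energy between the minima at the two ends of the path at B3LYP-D3(BJ)/def2-SVP in the gas phase that comes to -59.7 kcal/mol. The step has a reaction energy in electronic energy between the separate, relaxed molecules of the two sides at ωB97M-V/def2-TZVP//B3LYP-D3(BJ)/def2-SVP in the gas phase that comes to -53.4 kcal/mol. The blind forecast of -38.0 kcal/mol for the reaction energy in electronic energy between the separate, relaxed molecules of the two sides at ωB97M-V/def2-TZVP//B3LYP-D3(BJ)/def2-SVP in the gas phase was 15.4 kcal/mol too high.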